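The bonds that have to be made in `CC(=O)/[CH:9]=[CH:4]/[CH:7]=[CH2:8].c1coc(C[CH:5]=[O:6])n1>>CC(=O)[C@@H:9]1[CH:4]=[CH:7][CH2:8][C@H:5](Cc2ncco2)[O:6]1` are C8-C5 and C9-O6. C8 is the methylene end of the chain of C9, C4, C7 and C8, and C9 stands at its other end, where it carries the ketone's carbonyl group. C5 is the carbon of the aldehyde group and O6 is its oxygen. Reading the two sides as drawn, C5-O6 drops to a single bond, C4-C9 drops to a single bond, C8-C7 drops to a single bond, and C7-C4 rises to a double bond. The new ring of the product holds six atoms: O6, C5, C8, C7, C4 and C9. In that ring, C5 keeps the methylene group that leads to the five-membered ring with its oxygen and nitrogen, and C9 keeps its carbonyl group.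

The step drawn here, read from left to right, is a hetero-Diels-Alder reaction of a diene with a heterodienophile.

The step passes through a saddle point at which the reacting atoms form a ring of six atoms, in an endo and s-cis arrangement, with the oxygen of the carbonyl group on C9 on the same side of its bond to C9 as the double bond C4-C9. That saddle point and the minima on both sides were optimised at B3LYP-D3(BJ)/def2-SVP. The other two levels, B3LYP-D3(BJ)/def2-TZVP and M06-2X/def2-TZVP, are single points on those geometries.

How high is the barrier of this step at each of the three levels, and how far apart do the numbers stand? What of the reaction energy? Which level stands nearest the truth is a question that this comparison leaves open. For the discussion of this case, unless something else is named, an energy here is an electronic energy at B3LYP-D3(BJ)/def2-SVP in the gas phase and a barrier is counted from the separated molecules.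

The shifts come ahead of the barriers themselves. Of the two single-point levels, one keeps the name of the functional used in the optimisation and changes the basis set. In electronic energy in the gas phase, the change from B3LYP-D3(BJ)/def2-SVP to B3LYP-D3(BJ)/def2-TZVP//B3LYP-D3(BJ)/def2-SVP raises the barrier, counted from the separated molecules, by 5.5 kcal/mol. The second single-point level carries another functional's name as well.

In electronic energy in the gas phase, the change from B3LYP-D3(BJ)/def2-SVP to M06-2X/def2-TZVP//B3LYP-D3(BJ)/def2-SVP raises the barrier, counted from the separated molecules, by 6.8 kcal/mol.

The barriers can now be set down in the same order of levels. For this saddle point, one set of structures, the saddle point and the minima on both sides as optimised at B3LYP-D3(BJ)/def2-SVP, gives a barrier in electronic energy above the separated molecules in the gas phase of 15.7 kcal/mol at B3LYP-D3(BJ)/def2-SVP, 21.2 kcal/mol at B3LYP-D3(BJ)/def2-TZVP and 22.5 kcal/mol at M06-2X/def2-TZVP.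

Now the reaction energies, in that order again and between the same minima. The level of the optimisation assigns the step a reaction energy that comes to -26.9 kcal/mol in electronic energy between the separate, relaxed molecules of the two sides at B3LYP-D3(BJ)/def2-SVP in the gas phase. The next single point gives a reaction energy that comes to -19.3 kcal/mol in electronic energy between the separate, relaxed molecules of the two sides at B3LYP-D3(BJ)/def2-TZVP//B3LYP-D3(BJ)/def2-SVP in the gas phase. The remaining single point gives a reaction energy that comes to -28.3 kcal/mol in electronic energy between the separate, relaxed molecules of the two sides at M06-2X/def2-TZVP//B3LYP-D3(BJ)/def2-SVP in the gas phase.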